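`C/[C:1](=[N:8]\C1CC1)[N-:7][N+:3]#[C:2]C1CC1`

One group is all that separates the two structures: the substituent on C2 is a cyclopropyl ring in one member and a 3-pyridyl ring in the other. The cyclopropyl member is drawn as `C/[C:1](=[N:8]\C1CC1)[N-:7][N+:3]#[C:2]C1CC1>>C[c:1]1[n:8](C2CC2)[c:2](C2CC2)[n:3][n:7]1`, and the 3-pyridyl member as `C/[C:1](=[N:8]\C1CC1)[N-:7][N+:3]#[C:2]c1cccnc1>>C[c:1]1[n:8](C2CC2)[c:2](-c2cccnc2)[n:3][n:7]1`.

The drawing has to be read with care before anything is asked of it. The open chain carries a formal negative charge on N7 and a formal positive charge on N3, and N3 is triply bonded to C2. At the other end of the chain, C1 bears a methyl group and is doubly bonded to N8, and N8 bears a cyclopropyl group in both members. The new bond is C2-N8, and it closes the ring. Each product holds a five-membered ring. The varied group stands directly on C2, an atom that gains a bond.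

A group in that position raises questions that the drawing alone cannot settle. What happens to the barrier when this group is exchanged? How far has C2-N8 come at each transition state? Where does each step end?

The barrier comes first, and an energy means nothing until its terms are stated: unless the sentence names something else, read every energy as electronic energy at ωB97M-V/def2-TZVP on geometries from B3LYP-D3(BJ)/def2-SVP in the gas phase and every barrier as measured from the reactant at its lowest located minimum. For the exchange of the group on C2, from the cyclopropyl member to the 3-pyridyl member the barrier in electronic energy above the reactant at its lowest located minimum at ωB97M-V/def2-TZVP//B3LYP-D3(BJ)/def2-SVP in the gas phase goes up by 1.4 kcal/mol, from 2.8 kcal/mol to 4.2 kcal/mol.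

One pair of barriers tells nothing about the structures at the top, and each transition state needs its own look. Any talk of how far a bond has come needs a yardstick as well: by bond order is meant the Wiberg bond order in the IAO basis, at B3LYP-D3(BJ)/def2-SVP. Where on the path do the two saddle points stand? In the calculation, the transition state is early in both members.

The bond to question is C2-N8, the one that closes at the carbon carrying the varied group. How much of its change has it made at the saddle point? The share of its change in bond order that C2-N8 has made at the transition state of the cyclopropyl member, 11%, and that at the transition state of the 3-pyridyl member, 13%, are about the same.

A sceptic still has to ask where the path ends once the ring stands. The reaction energy in electronic energy between the reactant and the product, each at its lowest located minimum at ωB97M-V/def2-TZVP//B3LYP-D3(BJ)/def2-SVP in the gas phase for the cyclopropyl member, -63.2 kcal/mol, and that for the 3-pyridyl member, -63.5 kcal/mol, are about the same.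

One last question returns to the barrier, now taken from the method that produced the geometries. How do the two members stand there? The barrier in electronic energy above the reactant at its lowest located minimum at B3LYP-D3(BJ)/def2-SVP in the gas phase for the cyclopropyl member, 4.5 kcal/mol, and that for the 3-pyridyl member, 4.8 kcal/mol, are about the same.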